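`CC[C:9](C)=[N+:5]=[N-:7].C[C:4]#[CH:1]>>CC[C@@:9]1(C)[N:5]=[N:7][CH:1]=[C:4]1C`

`CC[C:9](C)=[N+:5]=[N-:7].c1csc([C:4]#[CH:1])c1>>CC[C@@:9]1(C)[N:5]=[N:7][CH:1]=[C:4]1c1cccs1`

The two reactions shown share their class: either one, taken from left to right as drawn, is a 1,3-dipolar cycloaddition of a diazo compound to an alkyne.

The single change between the two structures is the group on C4: a methyl group in the methyl member, a 2-thienyl group in the 2-thienyl member. On the left-hand side of each reaction stand two molecules. One is the diazo compound, identical in the two members, in which C9 carries an ethyl group and a methyl group and is joined by a double bond to N5, and N5 is joined by a double bond to the terminal N7; N5 bears the positive formal charge and N7 the negative one. The other is the alkyne, with a triple bond between C4 and C1, and C1 carrying hydrogen. On the right-hand side of each reaction stands one molecule, a five-membered ring of C9, N5, N7, C1 and C4. Two bonds are new there: C9-C4 forms and N7-C1 forms. C9-N5 drops to a single bond, C4-C1 is a double bond on the right-hand side, and the two formal charges are gone. No bond is lost outright. The changed group stands on C4 on both sides, directly on an atom whose bonds change: C4 is an alkyne carbon on the left-hand side and a ring carbon on the right-hand side.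

Lower means further towards the negative; at 1.0 kcal/mol or less apart, two reaction energies are too close to call; the level B3LYP-D3(BJ)/def2-SVP and the gas phase are common to the four reaction energies; for both members the reaction energy is taken between the separate, relaxed molecules of the two sides, right-hand side less left-hand side; reactants and products keep the structures optimised at B3LYP-D3(BJ)/def2-SVP, where their harmonic frequencies are computed as well; in the zero-point-corrected energy each molecule's electronic energy is raised by the zero-point energy of its harmonic vibrations.

For the reaction energy in electronic energy the calculation returns -56.5 kcal/mol for the methyl member and -59.4 kcal/mol for the 2-thienyl member, so that the 2-thienyl member lies 2.9 kcal/mol lower.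

The methyl member's reaction energy in the zero-point-corrected energy amounts to -51.3 kcal/mol, the 2-thienyl member's to -54.6 kcal/mol; the difference comes to 3.3 kcal/mol, and the lower value belongs to the 2-thienyl member.

The difference, the 2-thienyl member's reaction energy less the methyl member's, is what a formal exchange would cost or give: the 2-thienyl member's reaction forwards together with the methyl member's backwards.

As the kind of energy changes, the methyl member's reaction energy shifts by +5.2 kcal/mol, the 2-thienyl member's by +4.8 kcal/mol: the difference goes from -2.9 kcal/mol to -3.3 kcal/mol, a change of 0.4 kcal/mol.

In this class, where 566 pairs of 491 reactions are counted, signs aside, the median is 4.8 kcal/mol for a reaction energy's shift and 0.2 kcal/mol for a difference's change, and 0.5 kcal/mol bounds the change in eight pairs out of ten; 448 pairs can be ranked in electronic energy, and in the zero-point-corrected energy the ranking is unchanged in 440, reversed in none and lost, as too close, in 8; this pair was itself counted for the class.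

Looking ahead to the next pair of this class, the difference in electronic energy is kept as the estimate in the zero-point-corrected energy, with 0.5 kcal/mol either way covering eight cases out of ten; of the 448 ranked pairs the ranking survives in 440; for a single reaction energy the median shift is 4.8 kcal/mol: at least twice a difference's 0.2 kcal/mol; whether the harmonic treatment is right in itself, these counts do not say.

The rule, applied to this pair, misses by 0.4 kcal/mol, within the 0.5 kcal/mol allowed; in electronic energy as in the zero-point-corrected energy, the lower reaction energy belongs to the 2-thienyl member.

How often such an estimate holds was counted on some computed cases of the class; for further cases it may hold less often.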